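`CC(C)(C)[C:1]1=[CH:4][C@H:5]2O[C@@H:7]1[CH:8]=[CH:6]2>>CC(C)(C)[C:1]#[CH:4].o1[cH:5][cH:6][cH:8][cH:7]1`

`F[C:1]1=[CH:4][C@H:5]2O[C@@H:7]1[CH:8]=[CH:6]2>>F[C:1]#[CH:4].o1[cH:5][cH:6][cH:8][cH:7]1`

Each of the two reactions drawn here, read from left to right, is a retro-Diels-Alder loss of an alkyne from a 7-oxanorbornadiene to a furan.

The tert-butyl member and the fluoro member start from the same skeleton: a six-carbon ring of C1, C4, C5, C6, C8 and C7, with an oxygen bridge joining C5 to C7. C5 and C7 are the bridgeheads, and each carries one hydrogen. The ring also holds two double bonds as drawn, C1-C4 and C6-C8. The oxygen, C5, C6, C8 and C7 make up a five-membered ring, and this ring becomes the furan. Two bonds break in each reaction, C5-C4 and C7-C1, and no bond forms between atoms that were apart. The oxygen stays bonded to C5 and C7. C1-C4, a double bond in the reactant, is the triple bond of the alkyne in the product. In the five-membered ring, C5-C6 and C8-C7 each rise to a double bond, and C6-C8 drops to a single bond. The one change is the group on C1: a tert-butyl group in the tert-butyl member, a fluorine atom in the fluoro member. C1 is a reacting atom, one end of the breaking bond C7-C1, and the group stays on it. C4 carries hydrogen in both. The tert-butyl member gives the alkyne `C#CC(C)(C)C`, the fluoro member gives the alkyne `C#CF`, and each gives the furan `c1ccoc1`.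

One set of geometries, from B3LYP-D3(BJ)/def2-SVP, serves both levels; for either member a barrier is the height above the reactant at its lowest located minimum; all barriers here are electronic energies in the gas phase; at 1.0 kcal/mol or less a gap counts as too close to call. The barriers at B3LYP-D3(BJ)/def2-SVP are 36.0 kcal/mol for the tert-butyl member and 43.5 kcal/mol for the fluoro member, a gap of 7.5 kcal/mol with the tert-butyl member as the lower. At B3LYP-D3(BJ)/def2-TZVP, the tert-butyl member has a barrier of 34.4 kcal/mol and the fluoro member one of 42.3 kcal/mol; between the two lies a gap of 7.9 kcal/mol, the tert-butyl member being the lower. The barriers move by -1.6 kcal/mol for the tert-butyl member and by -1.2 kcal/mol for the fluoro member between B3LYP-D3(BJ)/def2-SVP and B3LYP-D3(BJ)/def2-TZVP; the gap, the fluoro member's barrier less the tert-butyl member's, goes from +7.5 kcal/mol to +7.9 kcal/mol: a move of 0.4 kcal/mol. Taking the counted pairs of the class together, 202 pairs of 157 reactions, barriers move by 1.6 kcal/mol in the median, gaps by 0.2 kcal/mol, each taken without its sign; in eight of ten pairs the gap moves by 0.4 kcal/mol at most; where the gap is called at B3LYP-D3(BJ)/def2-SVP, in 95 pairs, the order holds at B3LYP-D3(BJ)/def2-TZVP in 87, turns in none and is too close to call in 8; the class's count takes in this pair too. If a further pair of this class is in question, the gap at B3LYP-D3(BJ)/def2-SVP stands for the gap at B3LYP-D3(BJ)/def2-TZVP, give or take 0.4 kcal/mol in eight cases of ten; the barriers themselves move at least twice as far: 1.6 kcal/mol in the median against 0.2 kcal/mol; the 0.4 kcal/mol comes from the spread of the gaps' moves and says nothing of the error of either level. Worked on this pair: a move of 0.4 kcal/mol, within the allowance of 0.4 kcal/mol; the pair's order holds: the tert-butyl member has the lower barrier at B3LYP-D3(BJ)/def2-SVP and at B3LYP-D3(BJ)/def2-TZVP.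

How often such an estimate holds was counted on some computed cases of the class; for further cases it may hold less often.

With the geometries unchanged, a better level, ωB97M-V/def2-TZVP, gives barriers of 41.6 kcal/mol for the tert-butyl member and 50.0 kcal/mol for the fluoro member.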